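Student: In `C1CC1[N+:7](=[CH2:8])[O-:1].CC(=O)[C:6]#[CH:3]>>CC(=O)[C:6]1=[CH:3][CH2:8][N:7](C2CC2)[O:1]1`, which bonds have to be made and broken, and how high is the barrier?

Tutor: Two bonds have to be made, C8-C3 and O1-C6, and as drawn no bond breaks. As drawn, from left to right, this step is a 1,3-dipolar cycloaddition of a nitrone to an alkyne. Take the partners one at a time. The nitrone `[CH2:8]=[N+:7]([O-:1])C1CC1` offers a chain of three atoms: C8, N7 and O1. C8 is a methylene end, doubly bonded to N7 and bearing two hydrogens. N7 carries the formal positive charge and also holds a cyclopropyl group, a three-membered carbon ring with no labelled atom in it. O1 carries the formal negative charge and is singly bonded to N7. The alkyne `[CH:3]#[C:6]C(C)=O` offers the triple bond C3-C6. C3 is its open end and bears one hydrogen. C6 bears an acetyl group, attached through the carbonyl carbon, and has no hydrogen. Now pair the ends of the two partners. The methylene end C8 bonds to the hydrogen-bearing C3, and O1 bonds to the acetyl-bearing C6. At the saddle point the reacting atoms C8, C3, C6, O1 and N7 form a ring of five atoms. C8-N7 drops to a single bond, and the triple bond C3-C6 becomes a double bond. The product `CC(=O)[C:6]1=[CH:3][CH2:8][N:7](C2CC2)[O:1]1` has a new ring of five atoms, closed by the two new bonds. It carries no formal charge on N7 or O1, and C6 now bears O1 as well as the acetyl group. Both barriers are electronic energies in the gas phase, counted from the complex of the two partners, on geometries from B3LYP-D3(BJ)/def2-SVP. The two molecules first bind to a complex that lies 9.9 kcal/mol below them at B3LYP-D3(BJ)/def2-SVP; from the separated molecules the saddle point stands at 0.0 kcal/mol: the barriers here count from the complex, where the climb starts. The depth of the complex is no sharp number here: in a double-zeta basis close partners borrow each other's basis functions, and that lowers both the complex and the transition state by a few kcal/mol against the separated molecules. This step's barrier is 9.9 kcal/mol at B3LYP-D3(BJ)/def2-SVP and 14.8 kcal/mol at ωB97M-V/def2-TZVP: it moves by +4.9 kcal/mol. Of its class 230 steps are computed alike: for them that move has a median of +2.4 kcal/mol, and eight of ten lie between +0.8 kcal/mol and +3.4 kcal/mol: this step lies over the upper end of that span. Add the class's median to a barrier at B3LYP-D3(BJ)/def2-SVP: in eight of ten or more of these steps the sum lay within 1.6 kcal/mol of the barrier at ωB97M-V/def2-TZVP; on a next step of the class allow for as much. On this step itself 9.9 kcal/mol with the median added gives 12.3 kcal/mol, 2.5 kcal/mol from the 14.8 kcal/mol at ωB97M-V/def2-TZVP: outside that allowance; taken as it is, the barrier at B3LYP-D3(BJ)/def2-SVP misses that at ωB97M-V/def2-TZVP by 4.9 kcal/mol; this step is itself among the 230 steps counted.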